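`COC[C@@:6]([CH2:5]OC)([O-:3])[C:2](C)=[O:7]`

A: On C6 sit the alkoxide oxygen O3 and two methoxymethyl groups, one of them attached through C5. Next door, C2 is a ketone carbon bearing a methyl group and the oxygen O7. The reaction as drawn is `COC[C@@:6]([CH2:5]OC)([O-:3])[C:2](C)=[O:7]>>COC[C:6](=[O:3])[C@:2](C)([CH2:5]OC)[O-:7]`.

B: Which bonds change?

A: C5-C2 forms and C6-C5 breaks. C2-O7 drops to a single bond, and O3-C6 rises to a double bond. The step drawn here, read from left to right, is an alpha-ketol rearrangement of an alkoxide, a carbon group passing from the carbinol carbon to the carbonyl carbon.

B: What would one expect from the structures alone?

A: The forecaster reasoned that a primary carbon carrying an ether oxygen would be a somewhat poorer migrating group than a plain alkyl. It thought the methyl ketone at C2 would be reasonably electrophilic, and it expected the charge shift between O3 and O7 to be cheap in a polar continuum.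

B: And the energy of the two sides?

A: The forecaster reasoned that an alkoxide next to a ketone would become another alkoxide next to a ketone. It argued that two methoxymethyl groups on C6 would stabilise the charge on O3 better than the one methoxymethyl and one methyl on C2. The new ketone at C6 should suffer from carrying a methoxymethyl group where the old ketone had a methyl. The forecaster concluded that the product would lie above the reactant.

B: How high is the climb?

A: Unless something else is named, an energy here is an electronic energy at ωB97M-V/def2-TZVP on geometries from B3LYP-D3(BJ)/ma-def2-SVP (with p functions on hydrogen) in a conductor-like polarizable continuum model of water, and a barrier is counted from the reactant at its lowest located minimum; the geometries were optimised in that medium too. The climb comes out as a barrier of 25.8 kcal/mol in electronic energy above the reactant at its lowest located minimum at ωB97M-V/def2-TZVP//B3LYP-D3(BJ)/ma-def2-SVP (with p functions on hydrogen) in a conductor-like polarizable continuum model of water. The blind forecast of 22.0 kcal/mol for the barrier in electronic energy above the reactant at its lowest located minimum at ωB97M-V/def2-TZVP//B3LYP-D3(BJ)/ma-def2-SVP (with p functions on hydrogen) in a conductor-like polarizable continuum model of water came out 3.8 kcal/mol too low.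

B: Where does the saddle point stand once vibrations enter?

A: Zero-point energy comes first, with a barrier of 24.9 kcal/mol in electronic energy with zero-point energy above the reactant at its lowest located minimum at ωB97M-V/def2-TZVP//B3LYP-D3(BJ)/ma-def2-SVP (with p functions on hydrogen) in a conductor-like polarizable continuum model of water. Enthalpy is next, with a barrier of 24.7 kcal/mol in enthalpy above the reactant at its lowest located minimum at ωB97M-V/def2-TZVP//B3LYP-D3(BJ)/ma-def2-SVP (with p functions on hydrogen) in a conductor-like polarizable continuum model of water. Going from electronic energy to enthalpy at B3LYP-D3(BJ)/ma-def2-SVP (with p functions on hydrogen) in a conductor-like polarizable continuum model of water lowers the barrier, counted from the reactant at its lowest located minimum, by 1.1 kcal/mol.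

B: And free energy?

A: The harmonic treatment gives a barrier of 25.7 kcal/mol in free energy (harmonic, 1 atm) above the reactant at its lowest located minimum at ωB97M-V/def2-TZVP//B3LYP-D3(BJ)/ma-def2-SVP (with p functions on hydrogen) in a conductor-like polarizable continuum model of water. Going from electronic energy to free energy (harmonic, 1 atm) at B3LYP-D3(BJ)/ma-def2-SVP (with p functions on hydrogen) in a conductor-like polarizable continuum model of water moves the barrier, counted from the reactant at its lowest located minimum, by 0.1 kcal/mol, which counts as about the same.

B: What happens to the soft vibrations?

A: The treatment of low modes after Grimme gives each vibration an entropy between that of a harmonic oscillator and that of a free rotor, the softer vibrations closer to the rotor, while zero-point energy and enthalpy stay harmonic. With it comes a barrier of 25.3 kcal/mol in free energy (low modes after Grimme, 1 atm) above the reactant at its lowest located minimum at ωB97M-V/def2-TZVP//B3LYP-D3(BJ)/ma-def2-SVP (with p functions on hydrogen) in a conductor-like polarizable continuum model of water.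

B: What about the standard state?

A: The other standard state brings a barrier of 25.7 kcal/mol in free energy (harmonic, 1 M) above the reactant at its lowest located minimum at ωB97M-V/def2-TZVP//B3LYP-D3(BJ)/ma-def2-SVP (with p functions on hydrogen) in a conductor-like polarizable continuum model of water. Alongside it stands a barrier of 25.3 kcal/mol in free energy (low modes after Grimme, 1 M) above the reactant at its lowest located minimum at ωB97M-V/def2-TZVP//B3LYP-D3(BJ)/ma-def2-SVP (with p functions on hydrogen) in a conductor-like polarizable continuum model of water.

B: Every one of these starts from the same place. Is there another place to start the count?

A: The path has a starting point of its own. From there the calculation finds a barrier of 20.0 kcal/mol in electronic energy above the minimum at the reactant end of the path at ωB97M-V/def2-TZVP//B3LYP-D3(BJ)/ma-def2-SVP (with p functions on hydrogen) in a conductor-like polarizable continuum model of water.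

B: Where does the step lead?

A: The path ends with a -2.9 kcal/mol reaction energy in electronic energy between the minima at the two ends of the path at ωB97M-V/def2-TZVP//B3LYP-D3(BJ)/ma-def2-SVP (with p functions on hydrogen) in a conductor-like polarizable continuum model of water. The geometry level gives a -3.2 kcal/mol reaction energy in electronic energy between the minima at the two ends of the path at B3LYP-D3(BJ)/ma-def2-SVP (with p functions on hydrogen) in a conductor-like polarizable continuum model of water. The relaxed molecules show a 2.9 kcal/mol reaction energy in electronic energy between the separate, relaxed molecules of the two sides at ωB97M-V/def2-TZVP//B3LYP-D3(BJ)/ma-def2-SVP (with p functions on hydrogen) in a conductor-like polarizable continuum model of water. The blind forecast of 2.0 kcal/mol for the reaction energy in electronic energy between the separate, relaxed molecules of the two sides at ωB97M-V/def2-TZVP//B3LYP-D3(BJ)/ma-def2-SVP (with p functions on hydrogen) in a conductor-like polarizable continuum model of water came out 0.9 kcal/mol too low, which counts as a hit.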